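Look at `Clc1ccc([C:2]([CH:4]=[C:9]=[O:1])=[O:5])cc1.CO[C:8]#[CH:7]>>CO[c:8]1[o:5][c:2](-c2ccc(Cl)cc2)[cH:4][c:9](=[O:1])[cH:7]1` and name the bonds to be made and broken: O5-C8 and C9-C7 form, and the list of bonds to break is empty. As drawn, from left to right, this step is a [4+2] cycloaddition of an alpha-oxoketene with an alkyne to a 4H-pyran-4-one.

Take the alpha-oxoketene, `Clc1ccc([C:2]([CH:4]=[C:9]=[O:1])=[O:5])cc1`, and read it along its chain. O5 is double-bonded to C2, C2 is singly bonded to C4, C4 is double-bonded to C9, and C9 is double-bonded to O1. What sits on those atoms? C2 bears the para-chlorophenyl ring, and C4 bears a hydrogen. O5 and C9 are the two ends of the stretch that takes up the alkyne, and O1 stands outside that stretch.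

And the partner? In `CO[C:8]#[CH:7]`, C8 and C7 are joined by a triple bond. C8 bears a methoxy group through its oxygen, and C7 bears a hydrogen. So O5 goes to the carbon with the methoxy group, and C9 goes to the carbon with the hydrogen.

What becomes of the bonds already there? O5-C2 drops to a single bond, C4-C9 drops to a single bond, C2-C4 rises to a double bond, and C8-C7 drops to a double bond. On both sides of the arrow, the drawing has O1 doubly bonded to C9.

Every atom of both molecules ends up in the product, `CO[c:8]1[cH:7][c:9](=[O:1])[cH:4][c:2](-c2ccc(Cl)cc2)[o:5]1`, which has a new ring of six atoms with O5 as its ring oxygen. In that ring, C8 now bears the methoxy group and O5, C2 bears the para-chlorophenyl ring and O5, and C9 is a carbonyl carbon bonded to C7.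

Electronic energies in the gas phase, barriers from the separated molecules; both levels on geometries from B3LYP-D3(BJ)/def2-SVP. This step's barrier reads 2.7 kcal/mol at B3LYP-D3(BJ)/def2-SVP and 5.7 kcal/mol at B3LYP-D3(BJ)/def2-TZVP, a move by +3.0 kcal/mol. Its class, 47 steps computed alike, has a median of +3.4 kcal/mol for that change, with eight of ten from +2.9 kcal/mol to +4.1 kcal/mol: this step lies inside that span. For a next step of this class computed alike: add the class's median to the barrier at B3LYP-D3(BJ)/def2-SVP and allow for 0.7 kcal/mol: so near the sum came to the barrier at B3LYP-D3(BJ)/def2-TZVP in eight of ten or more of these steps. For this step the sum is 6.1 kcal/mol and the barrier at B3LYP-D3(BJ)/def2-TZVP 5.7 kcal/mol: 0.4 kcal/mol apart, within the allowance.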